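`[H]/[N:6]=[CH:3]\C.C/[CH:5]=[CH:8]\N`

Which bonds have to be made, and which double bonds have to be broken down to single ones, among C3-C5, N6-C8, C8-C5 and C3-N6, in `[H]/[N:6]=[CH:3]\C.C/[CH:5]=[CH:8]\N>>C[CH:3]1[NH:6][CH:8](N)[CH:5]1C`? The bonds that change in this step: a carbon-carbon bond forms, a carbon-nitrogen bond forms, a carbon-carbon double bond becomes a single bond and a carbon-nitrogen double bond becomes a single bond; the members of its class, steps that start from two molecules, drawn from a public data set and recomputed here, share this pattern. In the steps of one class the same bonds change and the same ones share an atom; the members have at most 10 non-hydrogen atoms.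

What are the two molecules? One, `[H]/[N:6]=[CH:3]\C`, is an imine: N6 carries one hydrogen and is double-bonded to C3, and C3 carries a hydrogen and a methyl group. The other, `C/[CH:5]=[CH:8]\N`, is an enamine: C5 and C8 are joined by the double bond, C5 carries a hydrogen and a methyl group, and C8 carries a hydrogen and an amino group.

Which atoms meet? The imine carbon C3 meets C5, the alkene carbon with the methyl group, in the new bond C3-C5. The imine nitrogen N6 meets C8, the alkene carbon with the amino group, in the new bond N6-C8. C3-N6 drops to a single bond, and C8-C5 drops to a single bond.

What shape do the reacting atoms take? At the saddle point, C3, N6, C8 and C5 form a ring of four atoms.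

What is new in the product? The product, `C[CH:3]1[NH:6][CH:8](N)[CH:5]1C`, holds a new ring of four atoms, three carbons and one nitrogen, in which C8 bears the amino group and C3 and C5 each bear a methyl group.

The geometries come from B3LYP-D3(BJ)/def2-SVP; the barriers, electronic energies in the gas phase, count from the separated molecules. 49.1 kcal/mol at B3LYP-D3(BJ)/def2-SVP, 50.7 kcal/mol at ωB97M-V/def2-TZVP: this step's barrier moves by +1.6 kcal/mol between the two. Over 85 steps of the class, computed alike, that change has a median of +2.7 kcal/mol; its middle eight tenths run from +1.2 kcal/mol to +4.6 kcal/mol: this step lies inside that span. An estimate for a next step of the class computed alike: its barrier at B3LYP-D3(BJ)/def2-SVP and the class's median on top, 1.9 kcal/mol either way, for the barrier at ωB97M-V/def2-TZVP; eight of ten or more of the counted steps bear that out. With nothing added this step's barriers at B3LYP-D3(BJ)/def2-SVP and at ωB97M-V/def2-TZVP lie 1.6 kcal/mol apart; the class's median added gives a sum of 51.8 kcal/mol, 1.1 kcal/mol away: within the allowance. This step is itself among the 85 steps counted.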